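Trust only what can be drawn, and start at the reactant end of the path, where every bond is still the one found in the two partners: `c1n[cH:9][n:3][n:1][cH:4]1` and `COc1ccc(C[C:7]#[CH:5])cc1`. The whole change, as drawn, is `c1n[cH:9][n:3][n:1][cH:4]1.COc1ccc(C[C:7]#[CH:5])cc1>>COc1ccc(C[c:7]2[cH:9]nc[cH:4][cH:5]2)cc1.[N:1]#[N:3]`.

The first partner is a ring of six atoms with three nitrogens in it. N1 and N3 are neighbours; C4 is bonded to N1 and C9 to N3, and one further carbon and one further nitrogen complete the ring between C4 and C9. The second partner is a terminal alkyne: C5 carries a hydrogen, and C7 carries the methylene group that links it to the benzene ring with the methoxy group. Comparing the two sides of the drawing, C4-C5 and C9-C7 form, C4-N1 and N3-C9 break, and N1 and N3 leave as dinitrogen. The product ring again has six atoms, one of them nitrogen.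

As drawn, from left to right, this step is a Diels-Alder reaction of a triazine or pyridazine with an alkyne in which dinitrogen leaves in the same kinetic step.

From the saddle point the path followed at this level leads down to the aromatic ring and dinitrogen and passes the bicyclic adduct's geometry without stopping at a minimum.

Any check needs its terms stated. What follows is electronic energy at B3LYP-D3(BJ)/def2-SVP in the gas phase, with each barrier counted from the complex of the two partners, wherever nothing else is named. Bond orders are Wiberg bond orders in the IAO basis and charges are IAO charges.

What distance separates C4 from C5, and C9 from C7, near the start of the stretch? Once 1% of the stretch of the path in which the bonds change lies behind, the electronic energy at B3LYP-D3(BJ)/def2-SVP in the gas phase has come to 20.5 kcal/mol above the complex of the two partners; C4-C5 measures 2.46 Å (bond order 0.09), C9-C7 measures 2.56 Å (0.08), C4-N1 measures 1.34 Å (1.43), N3-C9 measures 1.34 Å (1.40).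

Where on the stretch does the transition state lie? 18% of the stretch of the path in which the bonds change lies before the transition state. How high does that saddle point stand? The calculation puts it at a 29.7 kcal/mol barrier in electronic energy above the complex of the two partners at B3LYP-D3(BJ)/def2-SVP in the gas phase. Right beside it stands a 30.9 kcal/mol barrier in electronic energy above the complex of the two partners at ωB97M-V/def2-TZVP//B3LYP-D3(BJ)/def2-SVP in the gas phase. Early or late, then, and by what measure? Early or late is judged here by the bond orders: on average the four forming and breaking bonds have come 20% of their way at the transition state (early under 40%, late over 60%), which makes it early; the place on the way, in per cent of the stretch, is a second measure.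

Is C4-C5 or C9-C7 in front at that saddle point? At the transition state, C4-C5 and C9-C7 are about equally far along. And C4-N1 or N3-C9? At the transition state, C4-N1 and N3-C9 are about equally far along.

Do C4-C5 and C9-C7 keep company along the whole path, or do they part? Along the path C4-C5 and C9-C7 change together. And C4-N1 with N3-C9? Along the path C4-N1 and N3-C9 change together.

Where along the stretch do C4-C5 and C9-C7 reach the middle of their change? C4-C5 is half changed at 30% of the stretch of the path in which the bonds change, and C9-C7 is half changed at 33% of that stretch. And C4-N1 and N3-C9? C4-N1 is half changed at 64% of that stretch, and N3-C9 is half changed at 65% of that stretch.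

Do the breaking bonds change with the forming bonds, or one after the other? Along the path C4-N1 lags behind C4-C5, and along the path N3-C9 lags behind C9-C7. The path runs in two stages through a single transition state, with no minimum between them.

How much of C4-N1 and N3-C9 is left further along the stretch? Once 76% of the stretch of the path in which the bonds change lies behind, the electronic energy at B3LYP-D3(BJ)/def2-SVP in the gas phase has come to 28.7 kcal/mol below the complex of the two partners; C4-C5 measures 1.45 Å (bond order 1.20), C9-C7 measures 1.46 Å (1.15), C4-N1 measures 1.91 Å (0.42), N3-C9 measures 1.87 Å (0.45).

The point at 76% of that stretch is not the path's end: its energy stands 63.2 kcal/mol above the minimum at the product end of the path. The calculation gives a -91.9 kcal/mol reaction energy in electronic energy between the minima at the two ends of the path at B3LYP-D3(BJ)/def2-SVP in the gas phase.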